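We write the step on the board, `C[C@@:7]1(C(F)F)[CH2:2][O:8][C:3]1=O>>C[C:7](C(F)F)=[C:3]=O.[CH2:2]=[O:8]`, and mark what has to change: C7-C2 breaks, O8-C3 breaks, C7-C3 rises to a double bond and C2-O8 rises to a double bond. The ring of the reactant has four atoms. C7 carries a methyl group and a difluoromethyl group, C3 carries the carbonyl oxygen, and C2 is a methylene end between C7 and O8. Cutting C7-C2 and O8-C3 leaves two molecules, the ketene `CC(=C=O)C(F)F` and the carbonyl compound `C=O`.

The step drawn here, read from left to right, is a [2+2] cycloreversion of a beta-lactone to a ketene and a carbonyl compound.

How high is the saddle point between the ring and these two fragments? And once we have a height, what have we quoted? One saddle point carries several barriers, all correct, so which kind of energy stands behind the number, and what becomes of it when we change the kind, the method or the surroundings?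

For a common footing, what follows is electronic energy at ωB97M-V/def2-TZVP on geometries from B3LYP-D3(BJ)/def2-SVP in the gas phase wherever nothing else is named, with each barrier counted from the reactant at its lowest located minimum. The calculation gives a 65.4 kcal/mol barrier in electronic energy above the reactant at its lowest located minimum at ωB97M-V/def2-TZVP//B3LYP-D3(BJ)/def2-SVP in the gas phase. That is our starting entry, and we now go through the kinds of energy one at a time.

Zero-point energy goes on the board next. We write a 62.0 kcal/mol barrier in electronic energy with zero-point energy above the reactant at its lowest located minimum at ωB97M-V/def2-TZVP//B3LYP-D3(BJ)/def2-SVP in the gas phase. Next on the line, our entry is a 62.6 kcal/mol barrier in enthalpy above the reactant at its lowest located minimum at ωB97M-V/def2-TZVP//B3LYP-D3(BJ)/def2-SVP in the gas phase. Now free energy, with every vibration treated as harmonic. Here we have a 61.2 kcal/mol barrier in free energy (harmonic, 1 atm) above the reactant at its lowest located minimum at ωB97M-V/def2-TZVP//B3LYP-D3(BJ)/def2-SVP in the gas phase.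

The treatment of low modes after Grimme places the entropy of each vibration between that of a harmonic oscillator and that of a free rotor, closer to the rotor the softer the vibration, while zero-point energy and enthalpy stay harmonic. With that treatment we write a 61.5 kcal/mol barrier in free energy (low modes after Grimme, 1 atm) above the reactant at its lowest located minimum at ωB97M-V/def2-TZVP//B3LYP-D3(BJ)/def2-SVP in the gas phase.

The standard state is the last thing we vary on this line, and we begin with the harmonic treatment again. The entry is a 61.2 kcal/mol barrier in free energy (harmonic, 1 M) above the reactant at its lowest located minimum at ωB97M-V/def2-TZVP//B3LYP-D3(BJ)/def2-SVP in the gas phase. Now the same standard state with the low modes treated as we just described. Beside the previous entry we put a 61.5 kcal/mol barrier in free energy (low modes after Grimme, 1 M) above the reactant at its lowest located minimum at ωB97M-V/def2-TZVP//B3LYP-D3(BJ)/def2-SVP in the gas phase.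

We turn to the method and keep the geometries as they are. On the geometries optimised at B3LYP-D3(BJ)/def2-SVP, the saddle point's and those of the minima on both sides, the barrier in electronic energy above the reactant at its lowest located minimum in the gas phase comes to 61.7 kcal/mol at B3LYP-D3(BJ)/def2-SVP, 61.0 kcal/mol at B3LYP-D3(BJ)/6-31G(d), 68.2 kcal/mol at PBE0-D3(BJ)/def2-SVP and 65.4 kcal/mol at ωB97M-V/def2-TZVP. We then hold two of these against the method that supplied the geometries. Set against B3LYP-D3(BJ)/def2-SVP, B3LYP-D3(BJ)/6-31G(d)//B3LYP-D3(BJ)/def2-SVP moves the barrier, counted from the reactant at its lowest located minimum, by 0.7 kcal/mol, which counts as about the same, both in electronic energy in the gas phase. Next to it, set against B3LYP-D3(BJ)/def2-SVP, PBE0-D3(BJ)/def2-SVP//B3LYP-D3(BJ)/def2-SVP raises the barrier, counted from the reactant at its lowest located minimum, by 6.5 kcal/mol, both in electronic energy in the gas phase.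

Last we surround the molecule with a continuum, taking two models for each of two solvents. Going from the gas phase to a conductor-like polarizable continuum model of acetonitrile at B3LYP-D3(BJ)/def2-SVP, in electronic energy, raises the barrier, counted from the reactant at its lowest located minimum, by 1.3 kcal/mol. With the second model, going from the gas phase to the SMD (solvation model based on density) continuum model of acetonitrile at B3LYP-D3(BJ)/def2-SVP, in electronic energy, raises the barrier, counted from the reactant at its lowest located minimum, by 2.1 kcal/mol. Turning to the other solvent, going from the gas phase to a conductor-like polarizable continuum model of toluene at B3LYP-D3(BJ)/def2-SVP, in electronic energy, moves the barrier, counted from the reactant at its lowest located minimum, by 0.7 kcal/mol, which counts as about the same. With its second model, going from the gas phase to the SMD (solvation model based on density) continuum model of toluene at B3LYP-D3(BJ)/def2-SVP, in electronic energy, raises the barrier, counted from the reactant at its lowest located minimum, by 1.4 kcal/mol.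

Where does the step lead, once the ring has become the two fragments? We write down a reaction energy in electronic energy between the minima at the two ends of the path at B3LYP-D3(BJ)/def2-SVP in the gas phase that comes to 31.2 kcal/mol. Beside it goes a reaction energy in electronic energy between the minima at the two ends of the path at ωB97M-V/def2-TZVP//B3LYP-D3(BJ)/def2-SVP in the gas phase that comes to 33.9 kcal/mol.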